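`c1coc([N+:8](=[CH2:2])[CH-:6][C:9]2=[C:10]([CH3:3])CCC2)c1`

The reactant carries a furan ring on the positively charged nitrogen N8, bonded through the ring carbon next to oxygen, and a methyl group, C3, on the ring carbon C10: `c1coc([N+:8](=[CH2:2])[CH-:6][C:9]2=[C:10]([CH3:3])CCC2)c1>>c1coc([N:8]([CH3:2])/[CH:6]=[C:9]2/CCC[C:10]2=[CH2:3])c1`. The step drawn here, read from left to right, is a [1,6] shift of hydrogen from a methyl group, cis to the dipole on the far carbon of the vinyl group, to the methylene end of a vinyl azomethine ylide, giving an N-methyl-1-aminodiene. In the reactant `[CH2:2]=[N+:8]([CH-:6][C:9]1=[C:10]([CH3:3])CCC1)c1ccco1`, N8 carries the formal positive charge and C6, which bears one hydrogen, the formal negative charge. C2 is a methylene carbon with two hydrogens, doubly bonded to N8, and C3 is a methyl carbon with three hydrogens, H3 among them. The carbocycle of the reactant is a cyclopentene, with five ring atoms and one double bond. That double bond is C10-C9, and C6 stands on C9. The chain joining C3 to C2 runs through C10, C9, C6 and N8, six atoms counting both ends. The product `[CH2:3]=[C:10]1CCC/[C:9]1=[CH:6]/[N:8]([CH3:2])c1ccco1` is neutral and carries no formal charge. On this side the H3-C2 bond is new and the H3-C3 bond is gone; C2 is a methyl carbon on N8 and C3 a methylene carbon on C10. N8-C2 drops to a single bond, and C10-C9 drops to a single bond. C9-C6 rises to a double bond, and C3-C10 rises to a double bond. These two double bonds lie outside the carbocycle, on the adjacent ring carbons C9 and C10. The level is B3LYP-D3(BJ)/def2-SVP in the gas phase, for geometries and harmonic frequencies too; each reaction energy is the difference between the reactant and the product, each at its lowest located minimum: what the product side has, less what the reactant side has; in this class one molecule becomes another. For this step the calculation gives a reaction energy of -27.4 kcal/mol in electronic energy and of -26.4 kcal/mol with zero-point energy: its correction is +1.0 kcal/mol. The correction is a change in zero-point energy, the energy that every vibration keeps even at absolute zero: as many molecules leave as entered, and what changes is how stiff the vibrations are. Taking every class together, over 17,607 computed steps in which one molecule becomes another, none larger than 26 non-hydrogen atoms, the correction has a median of 0.0 kcal/mol, and four in five lie between -0.9 kcal/mol and +1.9 kcal/mol; where no class is known, the rule by the count of molecules adds nothing to the electronic reaction energy; keep a margin of 1.9 kcal/mol. In this class by itself 127 steps are counted: a median correction of +1.0 kcal/mol, with four in five from +0.6 kcal/mol to +1.6 kcal/mol; this step lies inside that range. The class's rule gives a further step's reaction energy with zero-point energy as its electronic reaction energy plus 1.0 kcal/mol, and its margin is 0.6 kcal/mol, that range's farthest reach from its median, which covers at least four in five of the counted steps; what the margin covers is the correction's spread, not the error of a reaction energy; 0.6 kcal/mol on a median correction of 1.0 kcal/mol: more than half: what the class adds for a further step is the direction of the correction more than a number. On this step the rule by the count of molecules adds nothing: -27.4 kcal/mol against -26.4 kcal/mol computed, 1.0 kcal/mol apart, inside the count's margin of 1.9 kcal/mol. With the class's median, -27.4 kcal/mol plus 1.0 kcal/mol, the estimate for this step, -26.4 kcal/mol, meets the computed value to the tenth; here the class's rule comes nearer.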